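`[F:7][C:1][F:4].CC(C)(c1ccccc1)[C:3]#[CH:2]>>CC(C)(c1ccccc1)[C:3]1=[CH:2][C:1]1([F:7])[F:4]`

`[F:7][C:1][F:4].CC(=O)OCC(C)(C)[C:3]#[CH:2]>>CC(=O)OCC(C)(C)[C:3]1=[CH:2][C:1]1([F:7])[F:4]`

One class holds both reactions shown: taken from left to right as drawn, either one is an addition of a singlet carbene to an alkyne (a cyclopropene forms).

The phenyl member and the acetoxymethyl member have the same carbene on the left-hand side: its carbon, C1, carries the two fluorine atoms F4 and F7. Beside the carbene, each member has a terminal alkyne. C2 is the end carbon with its hydrogen, C3 is the inner carbon, and a triple bond joins them. The right-hand side of each member is a single molecule, a cyclopropene, with a three-membered ring. The ring atoms are C1, C2 and C3. Two bonds stand on the right-hand side that the left-hand side lacks: C1-C2 and C1-C3. Nothing is gone outright: C2-C3 is a triple bond on the left-hand side and a double bond on the right-hand side. The one group that changes is phenyl in the phenyl member and acetoxymethyl in the acetoxymethyl member. It sits on the carbon that carries the two methyl groups, and that carbon is bonded to C3. On each side, then, one carbon lies between the group and C3. The phenyl group is attached through a carbon of its six-membered ring, the acetoxymethyl group through a methylene carbon that carries the acetate oxygen.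

Only the medium changes; the reaction energies stay electronic and at B3LYP-D3(BJ)/def2-SVP; the same structures, those optimised in the gas phase, are used in both media; which member has the lower, that is the more negative, reaction energy is said only for differences above 1.0 kcal/mol; for both members the reaction energy is taken between the separate, relaxed molecules of the two sides, right-hand side less left-hand side. For the reaction energy in the gas phase the calculation returns -58.6 kcal/mol for the phenyl member and -59.6 kcal/mol for the acetoxymethyl member: too close to call, the difference being 1.0 kcal/mol. Taken in a conductor-like polarizable continuum model of acetonitrile, the reaction energy is -58.2 kcal/mol in the phenyl member's case and -59.4 kcal/mol in the acetoxymethyl member's; the acetoxymethyl member's reaction energy is the lower of the two, by 1.2 kcal/mol. The difference, the acetoxymethyl member's reaction energy less the phenyl member's, is what a formal exchange would cost or give: the acetoxymethyl member's reaction forwards together with the phenyl member's backwards. Putting the conductor-like model of acetonitrile in place of the gas phase shifts the phenyl member's reaction energy by +0.4 kcal/mol and the acetoxymethyl member's by +0.2 kcal/mol; the difference was -1.0 kcal/mol and becomes -1.2 kcal/mol: a change of 0.2 kcal/mol. In this class, where 249 pairs of 147 reactions are counted, 0.3 kcal/mol is the median size of a difference's change, 0.4 kcal/mol that of a reaction energy's shift; in eight pairs out of ten the change is 0.8 kcal/mol or less; 101 pairs can be ranked in the gas phase, and in the conductor-like model of acetonitrile the ranking is unchanged in 77, reversed in none and lost, as too close, in 24; the pairs counted for the class include this pair. On a further pair from this class, carry the difference in the gas phase over unchanged; eight times out of ten the difference in the conductor-like model of acetonitrile lies within 0.8 kcal/mol of that; of the 101 ranked pairs the ranking survives in 77; one reaction energy alone shifts by 0.4 kcal/mol in the median, more than the 0.3 kcal/mol of a difference but short of double; the counts compare one setting with the other and give no verdict on the continuum model. In this pair the difference changes by 0.2 kcal/mol, within the rule's 0.8 kcal/mol; the call is too close in the gas phase; in the conductor-like model of acetonitrile the lower reaction energy belongs to the acetoxymethyl member.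

How often such an estimate holds was counted on some computed cases of the class; for further cases it may hold less often.

B3LYP-D3(BJ)/def2-SVP puts the gas-phase reaction energies too low: on the same geometries ωB97M-V/def2-TZVP gives -51.0 kcal/mol for the phenyl member and -51.7 kcal/mol for the acetoxymethyl member.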